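The ring in which the bonds change has five atoms, and the labels of the reaction as drawn name them: `CC(=O)[CH:4]=[N+:6]=[N-:3].C/[CH:1]=[N:2]/c1ccc(Cl)cc1>>CC(=O)[C@H:4]1[N:6]=[N:3][N:2](c2ccc(Cl)cc2)[C@H:1]1C`. C4, N6 and N3 form the chain of the diazo compound on the left, with a carbonyl group on C4. C1 and N2 come from the imine, with a methyl group on C1 and a chlorophenyl group on N2.

The step drawn here, read from left to right, is a 1,3-dipolar cycloaddition of a diazo compound to an imine.

The drawing asks for two new bonds. C4-C1 is a new bond between the two carbons. N3-N2 is a new bond between the end nitrogen of the diazo chain and the imine nitrogen. On the same drawing, C4-N6 drops to a single bond, and C1-N2 drops to a single bond. The saddle point has the carbonyl group on C4 s-trans.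

How high is the barrier to this ring closure? An energy needs its terms of reference, and here they are these: the level is ωB97M-V/def2-TZVP//B3LYP-D3(BJ)/def2-SVP in the gas phase, the energies are given in electronic energy and a barrier is counted from the separated molecules, unless something else is named. For this saddle point the calculation gives a 21.8 kcal/mol barrier above the separated molecules, in electronic energy at ωB97M-V/def2-TZVP//B3LYP-D3(BJ)/def2-SVP in the gas phase.

Is that the only number the saddle point can carry? The same saddle point carries a 29.4 kcal/mol barrier above the complex of the two partners, in electronic energy at ωB97M-V/def2-TZVP//B3LYP-D3(BJ)/def2-SVP in the gas phase.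

How far apart do the two starting points lie on the structures as optimised? Counted from the complex of the two partners the barrier in electronic energy at B3LYP-D3(BJ)/def2-SVP in the gas phase is 10.1 kcal/mol higher than counted from the separated molecules. The depth of the complex is no sharp number here: in a double-zeta basis close partners borrow each other's basis functions, and that lowers both the complex and the transition state by a few kcal/mol against the separated molecules.

What happens when the structures stay fixed and only the method for the energy is exchanged? The barrier in electronic energy above the separated molecules in the gas phase, always with the saddle point and the minima on both sides as optimised at B3LYP-D3(BJ)/def2-SVP, comes to 18.7 kcal/mol at B3LYP-D3(BJ)/def2-SVP, 17.3 kcal/mol at B3LYP-D3(BJ)/6-31G(d), 22.1 kcal/mol at B3LYP-D3(BJ)/def2-TZVP, 19.6 kcal/mol at M06-2X/6-31G(d) and 21.8 kcal/mol at ωB97M-V/def2-TZVP.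

How far does each value stand from the one belonging to the geometry's own method? Taking the basis sets in turn, going from B3LYP-D3(BJ)/def2-SVP to B3LYP-D3(BJ)/6-31G(d)//B3LYP-D3(BJ)/def2-SVP, in electronic energy in the gas phase, lowers the barrier, counted from the separated molecules, by 1.4 kcal/mol. Then, going from B3LYP-D3(BJ)/def2-SVP to B3LYP-D3(BJ)/def2-TZVP//B3LYP-D3(BJ)/def2-SVP, in electronic energy in the gas phase, raises the barrier, counted from the separated molecules, by 3.4 kcal/mol. With the other functional, going from B3LYP-D3(BJ)/def2-SVP to M06-2X/6-31G(d)//B3LYP-D3(BJ)/def2-SVP, in electronic energy in the gas phase, moves the barrier, counted from the separated molecules, by 0.9 kcal/mol: the two values count as about the same.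

Where does the step lead once the new ring stands?

The step has a reaction energy that comes to -12.8 kcal/mol between the minima at the two ends of the path, in electronic energy at ωB97M-V/def2-TZVP//B3LYP-D3(BJ)/def2-SVP in the gas phase.

It also has a reaction energy that comes to -8.1 kcal/mol between the minima at the two ends of the path, in electronic energy at B3LYP-D3(BJ)/def2-SVP in the gas phase.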